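Start with me at the reactant end of the path, with the structures as drawn: `CC/[CH:5]=[CH:1]/[CH2:3][O:7][C:4](N(C)C)=[S:9]>>CC[C@@H:5]([CH:1]=[CH2:3])[S:9][C:4](N(C)C)=[O:7]`. Take the left side atom by atom. C3 is a methylene carbon, and it carries O7. O7 is joined to C4. C4 bears a dimethylamino group and is double-bonded to S9. C3 is also joined to C1, C1 is double-bonded to C5, and C5 carries an ethyl group. Now the right side. C5 carries S9, its ethyl group and C1. C1 is double-bonded to C3, and C3 is a terminal methylene carbon. S9 is joined to C4, and C4 is double-bonded to O7 and bears the dimethylamino group.

As drawn, from left to right, this step is a [3,3] rearrangement of an O-allylic thiono compound to the S-allylic thiolo compound, drawn as one step.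

Compare the two sides label by label. S9-C5 forms. O7-C3 breaks. C4-O7 rises to a double bond, and S9-C4 drops to a single bond. C3-C1 rises to a double bond, and C1-C5 drops to a single bond. The dimethylamino group on C4 and the ethyl group on C5 keep their bonds in the drawing. Trace the changing bonds and you walk round a closed loop: C3, C1, C5, S9, C4, O7 and back to C3. At the transition state the calculation has these reacting atoms in a ring of six atoms, and its shape is a chair.

Now fix what the numbers mean. Here the level is B3LYP-D3(BJ)/def2-SVP in the gas phase, energies are told in electronic energy and a barrier is measured from the minimum at the reactant end of the path, save where something else is named. By bond order is meant the Wiberg bond order in the IAO basis, by charge the IAO charge. The path runs in one stage.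

Follow that path from the reactant end, with your eyes on S9 and C5, and on O7 and C3: 26% into the stretch of the path in which the bonds change, the electronic energy at B3LYP-D3(BJ)/def2-SVP in the gas phase stands at 25.8 kcal/mol above the minimum at the reactant end of the path; S9-C5 is 2.65 Å long (bond order 0.21), O7-C3 is 1.82 Å long (0.52).

Where does the transition state lie? The transition state is reached at 32% of the stretch of the path in which the bonds change. How high does it stand? The calculation gives a barrier of 26.3 kcal/mol at B3LYP-D3(BJ)/def2-SVP in the gas phase, in electronic energy, above the minimum at the reactant end of the path. Next to that barrier stands a barrier of 31.7 kcal/mol at ωB97M-V/def2-TZVP//B3LYP-D3(BJ)/def2-SVP in the gas phase, in electronic energy, above the minimum at the reactant end of the path. Is the transition state early, central or late? Early or late is judged here by the bond orders: on average the two forming and breaking bonds have come 41% of their way at the transition state (early under 40%, late over 60%), which makes it central; the place on the way, in per cent of the stretch, is a second measure.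

Now go on along the path, and look again at S9-C5 and O7-C3: 75% into the stretch of the path in which the bonds change, the electronic energy at B3LYP-D3(BJ)/def2-SVP in the gas phase stands at 14.8 kcal/mol above the minimum at the reactant end of the path; S9-C5 is 2.24 Å long (bond order 0.73), O7-C3 is 2.39 Å long (0.06). The path goes on beyond the point at 75% of that stretch: the energy there is still 25.0 kcal/mol above the minimum at the product end of the path. The step comes out with a -10.2 kcal/mol reaction energy at B3LYP-D3(BJ)/def2-SVP in the gas phase, in electronic energy, between the minima at the two ends of the path.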